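`CC[C:2]#[N+:9][N-:7]C.C=[C:4]=[CH2:5]`

Two bonds have to be made, C2-C4 and N7-C5, and the drawing to read them from is `CC[C:2]#[N+:9][N-:7]C.C=[C:4]=[CH2:5]>>C=[C:4]1[C:2](CC)=[N:9][N:7](C)[CH2:5]1`. As drawn, from left to right, this step is a 1,3-dipolar cycloaddition of a nitrile imine to an alkene. The partner on the left, the nitrile imine `CC[C:2]#[N+:9][N-:7]C`, holds a chain of three atoms: C2, N9 and N7 in a row. C2 bears an ethyl group and is joined to N9 by a triple bond. N9 carries the formal positive charge. N7 carries the formal negative charge and a methyl group, and it is joined to N9 by a single bond as drawn. The partner on the right is allene, `C=[C:4]=[CH2:5]`: three carbons in a row, joined by two double bonds. C4 is the central carbon and C5 is a methylene end; the remaining methylene end carries no label. C2, the carbon end of the chain, bonds to the central carbon C4, and N7, the nitrogen end, bonds to the methylene end C5. One of the two double bonds of allene is used: C4-C5 drops to a single bond. C2-N9 is a triple bond on the left of the arrow and a double bond on the right. N9-N7 is drawn single on both sides. At the transition state the reacting atoms C2, C4, C5, N7 and N9 form a ring of five atoms. New in the product `C=[C:4]1[CH2:5][N:7](C)[N:9]=[C:2]1CC` is a neutral five-membered ring with no formal charges: C4 now bears C2 and C5 as ring neighbours and keeps its double bond to the unlabelled methylene group outside the ring, while N7 bears its methyl group, N9 and C5. The geometries come from B3LYP-D3(BJ)/def2-SVP; the barriers, electronic energies in the gas phase, count from the separated molecules. The barrier of this step: 4.6 kcal/mol at B3LYP-D3(BJ)/def2-SVP; 8.2 kcal/mol at ωB97M-V/def2-TZVP; the move, +3.6 kcal/mol. The 173 steps of its class computed alike show +3.7 kcal/mol in the median for that change, eight of ten between +3.0 kcal/mol and +5.3 kcal/mol: this step lies inside that span. What to allow for on a next step of this class computed alike: 1.6 kcal/mol around the barrier at B3LYP-D3(BJ)/def2-SVP with the class's median added, as in eight of ten or more of these steps. For this step the sum is 8.3 kcal/mol and the barrier at ωB97M-V/def2-TZVP 8.2 kcal/mol: 0.1 kcal/mol apart, within the allowance; without the median added the miss is 3.6 kcal/mol; this step is one of the 173 steps counted.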